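`Br[C:4](=[CH2:7])[CH:1]=[O:6].C1[CH:2]=[CH:5]1`

Let us take stock of the bonds. Two bonds have to be made: C7-C2 forms, and O6-C5 forms. No bond of the drawing is broken outright. Three double bonds give way instead: C7-C4 drops to a single bond, C1-O6 drops to a single bond, and C2-C5 drops to a single bond. In exchange, C4-C1 rises to a double bond.

Now look at the two molecules. One is `Br[C:4](=[CH2:7])[CH:1]=[O:6]`, a chain of four reacting atoms that runs from the methylene carbon C7 through C4, which carries the bromine, and C1 to the oxygen O6. The other is `C1[CH:2]=[CH:5]1`, a ring of three carbons whose double bond joins C2 and C5. Put the two ends of the chain onto these two carbons and you get `Br[C:4]1=[CH:1][O:6][C@H:5]2C[C@H:2]2[CH2:7]1`, in which a new ring of six atoms shares an edge with the ring of three. At the transition state the reacting atoms form a ring of six atoms, and the arrangement studied is the endo one.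

What is open? You can ask three things. Where on the path does the transition state lie? How high is it? And do the carbon-carbon bond and the carbon-oxygen bond come about side by side, or one after the other?

Two conventions, and then we walk. For the energies, barriers are counted from the complex of the two partners; unless something else is named they are given in electronic energy, in the gas phase, at B3LYP-D3(BJ)/def2-SVP. For the bonds, bond orders are Wiberg bond orders in the IAO basis.

Start near the reactant end, and keep your eye on the two gaps that have to close, one at the methylene end of the chain and one at the oxygen end. In the calculation, at 24% of the stretch of the path in which the bonds change the electronic energy at B3LYP-D3(BJ)/def2-SVP in the gas phase is 8.0 kcal/mol above the complex of the two partners, with C7-C2 at 2.30 Å (bond order 0.22), O6-C5 at 2.40 Å (0.13).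

Where is the top? Along the computed path the transition state comes at 36% of the stretch of the path in which the bonds change. Its height comes out as a 9.2 kcal/mol barrier in electronic energy above the complex of the two partners at B3LYP-D3(BJ)/def2-SVP in the gas phase. A second energy on the same geometry yields a 13.7 kcal/mol barrier in electronic energy above the complex of the two partners at ωB97M-V/def2-TZVP//B3LYP-D3(BJ)/def2-SVP in the gas phase.

Next, go over the top and on toward the product end. Look again at the same two contacts, and compare for yourself each length and each bond order with what you saw at the start. On that side, at 76% of the stretch of the path in which the bonds change the electronic energy at B3LYP-D3(BJ)/def2-SVP in the gas phase is 16.0 kcal/mol below the complex of the two partners, with C7-C2 at 1.61 Å (bond order 0.92), O6-C5 at 1.90 Å (0.66).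

That leaves the question of sequence. Do the two ends of the chain close in one stroke? As the calculation has it, along the path C7-C2 changes before O6-C5.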